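`C[C:5]#[N+:8][CH-:4]/[C:2](C)=[C:10](/CC#N)[CH3:1]`

Where between C1 and C5 does H1 stand at the transition state? The reaction as drawn is `C[C:5]#[N+:8][CH-:4]/[C:2](C)=[C:10](/CC#N)[CH3:1]>>C/[CH:5]=[N:8]/[CH:4]=[C:2](/C)[C:10](CC#N)=[CH2:1]`. As drawn, from left to right, this step is a [1,6] shift of hydrogen from a methyl group, cis to the dipole on the far carbon of the vinyl group, to the nitrile carbon of a C-vinyl nitrile ylide, giving a 2-azatriene.

The drawing names the bonds at stake. H1 sits on the methyl carbon C1, and it ends on the nitrile carbon C5, so H1-C1 breaks and H1-C5 forms. C5 bears a methyl group of its own. C1 is attached to C10, which also carries the cyanomethyl group, and C2 carries a methyl group. In the drawn product, C1-C10 rises to a double bond, C10-C2 drops to a single bond, C2-C4 rises to a double bond and C5-N8 drops from a triple to a double bond.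

The charges are IAO charges and the bond orders are of Wiberg's kind, in the IAO basis, at B3LYP-D3(BJ)/def2-SVP. Which of the two bonds to H1 has come further at the transition state, and what charge does H1 carry as it moves?

The optimised transition state has lengths of 1.44 Å for H1-C5 and 1.29 Å for H1-C1 at the transition state. The ends of the path give the scale, with H1-C1 measuring 1.11 Å at the reactant end of the path and H1-C5 measuring 1.11 Å at the product end of the path. At the transition state itself, the hydrogen has an H1-C5 bond order of 0.37 at the transition state and an H1-C1 bond order of 0.55. H1-C5 stands at 40% of its change in bond order, and H1-C1 stands at 42% of its change in bond order. H1-C1 and H1-C5 are about equally far along at the transition state. The calculation places 0.14 e on H1 at the reactant end of the path and 0.12 e on H1 at the transition state.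

What of the chain between the two reacting carbons? The transition state carries a C1-C10 bond order of 1.25 and a C2-C4 bond order of 1.29. Beside them stand a C10-C2 bond order of 1.48 and an N8-C4 bond order of 1.40. Along the path the bonds change in one stage. The two forming and breaking bonds have made 41% of their change in bond order on average at the transition state, and this is a central transition state.

How high is the climb to this point, and where does the step end? Here the level is ωB97M-V/def2-TZVP//B3LYP-D3(BJ)/def2-SVP in the gas phase, energies are told in electronic energy and a barrier is measured from the reactant at its lowest located minimum, save where something else is named. The calculation gives a 13.5 kcal/mol barrier in electronic energy above the reactant at its lowest located minimum at ωB97M-V/def2-TZVP//B3LYP-D3(BJ)/def2-SVP in the gas phase. The step closes with a reaction energy of -29.4 kcal/mol in electronic energy between the reactant and the product, each at its lowest located minimum at ωB97M-V/def2-TZVP//B3LYP-D3(BJ)/def2-SVP in the gas phase.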